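Both paths start from the same allyl vinyl ether, `O=[N+]([O-])/[CH:2]=[CH:5]/[O:1][CH2:7][CH:8]=[CH2:3]`, which bears a nitro group on C2. Both paths change the same six bonds. The bond C2-C3 forms between the two carbon ends of the chain, and the bond O1-C7 breaks. Around these two, C5-O1 rises to a double bond and becomes the carbonyl group of an aldehyde, and C7-C8 rises to a double bond as well. C2-C5 drops to a single bond, and so does C8-C3. The whole change reads `O=[N+]([O-])/[CH:2]=[CH:5]/[O:1][CH2:7][CH:8]=[CH2:3]>>O=[N+]([O-])[C@@H:2]([CH2:3][CH:8]=[CH2:7])[CH:5]=[O:1]`. In each case the reacting atoms O1, C5, C2, C3, C8 and C7 close a ring of six atoms at the transition state.

The fork lies in the shape of that ring. One path goes by the name chair and ends at `C=CC[C@@H](C=O)[N+](=O)[O-]`. The other goes by the name boat and ends at `C=CC[C@H](C=O)[N+](=O)[O-]`, the mirror image of the chair product as drawn. The hand drawn at the new stereocentre C2 is arbitrary: the reactant is achiral, and each path gives both enantiomers equally. Several things are open. How far apart are the ends of the two reacting bonds in each ring? Which of these two bonds has come further at each saddle point? How high is each barrier from the common reactant?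

The geometry comes before the energies. The optimised chair structure has C2-C3 at 2.36 Å and O1-C7 at 1.94 Å at the chair transition state. The boat structure has C2-C3 at 2.39 Å and O1-C7 at 2.00 Å at the boat transition state. Distances alone do not tell how much of a bond is made or unmade, and a bond-order measure is needed for that: by bond order is meant the Wiberg bond order in the IAO basis, at B3LYP-D3(BJ)/def2-SVP. On this measure, at the chair transition state, C2-C3 is less advanced than O1-C7. Likewise, at the boat transition state, C2-C3 is less advanced than O1-C7. As for the place of each saddle point along its path, the transition state is central in both paths.

The next question is one of energy, and a convention is needed for it: what follows is electronic energy at ωB97M-V/def2-TZVP on geometries from B3LYP-D3(BJ)/def2-SVP in the gas phase wherever nothing else is named, with each barrier counted from the reactant at its lowest located minimum. The calculation finds that from the chair path to the boat path the barrier in electronic energy above the reactant at its lowest located minimum at ωB97M-V/def2-TZVP//B3LYP-D3(BJ)/def2-SVP in the gas phase goes up by 4.1 kcal/mol, from 32.6 kcal/mol to 36.7 kcal/mol. On these numbers, the chair path is favoured over the boat path, of the paths computed. At the level of the geometries themselves, the barrier in electronic energy above the reactant at its lowest located minimum at B3LYP-D3(BJ)/def2-SVP in the gas phase on the chair path, 28.1 kcal/mol, is lower than that on the boat path, 31.3 kcal/mol. The two products are mirror images of one another, and for what is released on the way to them, the reaction energy in electronic energy between the separate, relaxed molecules of the two sides at ωB97M-V/def2-TZVP//B3LYP-D3(BJ)/def2-SVP in the gas phase on the chair path, -14.7 kcal/mol, and that on the boat path, -14.7 kcal/mol, are about the same.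

What then sets the two transition states apart? One question is how far the two reacting bonds have changed overall: the mean share of their change in bond order that the two forming and breaking bonds have made at the chair transition state, 42%, and that at the boat transition state, 44%, are about the same. A second question is how evenly the six bond changes share the work, and here the synchronicity at the boat transition state, 0.62, is smaller than that at the chair transition state, 0.68. A third question concerns the breaking bond between oxygen and the allyl carbon: O1-C7 at the chair transition state, 1.94 Å, is shorter than that bond at the boat transition state, 2.00 Å. Does the O1-C7 distance at the transition state go along with the barrier in this pair? In this pair the lower barrier in electronic energy above the reactant at its lowest located minimum at ωB97M-V/def2-TZVP//B3LYP-D3(BJ)/def2-SVP in the gas phase goes with the shorter O1-C7 distance at the transition state.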